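Notes to self on this step, read off the drawing: `c1(cc2ccccc2cc1)S(=O)(=O)NC[C@H]1O[C@@H](c2n3ncnc(N)c3cc2)[C@@H:1](O)[C@@H:4]1[O:9][C:3](C)=[O:6]>>[OH:6][C:3](=[O:9])C.c1cc2c(N)ncnn2c1[C@@H]1O[C@H](CNS(c2ccc3ccccc3c2)(=O)=O)[CH:4]=[C:1]1O`. C4 carries the acetate group through O9. C3 is the acetate carbon, with a methyl group, O9 and the carbonyl oxygen O6 on it. C1, the ring neighbour of C4, carries a hydroxyl group and H1. The ring is five-membered, with one oxygen. The other ring neighbour of C4 bears the methylene group of the naphthalene sulfonamide side chain, and the other ring neighbour of C1 bears the fused two-ring nitrogen heterocycle with its amino group.

As drawn, the step is a loss of acetic acid from an acetate.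

Comparing the two sides: O6-H1 forms, O9-C4 breaks and C1-H1 breaks. C3-O6 becomes a single bond, while C3-O9 becomes a double bond. C4-C1 rises to a double bond too, and C1 keeps its hydroxyl group. O6 and O9 swap roles: O6 is the carbonyl oxygen of the ester and the hydroxyl oxygen of acetic acid, and O9 is the ester oxygen of the reactant and the carbonyl oxygen of the acid.

Open questions. Where does H1 sit between C1 and O6 in the transition state? How stretched is O9-C4 there? Do the three bonds around the acetate carbon and the ring carbons lie between single and double? How high is the barrier, and where does the step end?

For scale, the calculation gives C1-H1 measuring 1.09 Å at the path's reactant end, next to O9-C4 at 1.44 Å at the start of the path. The acetic acid side carries O6-H1 measuring 0.98 Å at the product end. The bonds that form and break come out with lengths of 1.31 Å for O6-H1 and 1.99 Å for O9-C4 and 1.31 Å for C1-H1 at the saddle.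

Now the bond orders: Wiberg bond orders were taken from GFN2-xTB. The two bonds to H1 show O6-H1 with a bond order of 0.37 in the transition state and C1-H1 with a bond order of 0.43. The bond to the leaving oxygen has O9-C4 with a bond order of 0.32. Around the acetate carbon the calculation gives C3-O6 with a bond order of 1.43 and C3-O9 with a bond order of 1.47. The two ring carbons share C4-C1 with a bond order of 1.33.

On to the energies. The source of the structures and energies is a neural network potential, OrbMol v2. The potential approximates ωB97M-V/def2-TZVPD. A small network taught on like steps at the potential's target DFT level corrected each electronic energy. Note that counting starts at the path's first minimum, in gas-phase free energy (298 K, 1 atm, Grimme's treatment of low modes). This step has a barrier that comes to 46.4 kcal/mol. And where does it finish? The balance of the step is an energy change of -1.6 kcal/mol from the first minimum to the last, the products lying together as one complex. The barrier comes from a single starting conformer. The thermal terms were taken from the potential without the correction.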